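What did the forecaster have in hand, and what was missing? It had the drawn reaction, `C[CH2:9][C:6](=O)[NH:3][CH:4]=O>>C[CH2:9][CH:4]=O.O=[C:6]=[NH:3]`, the bonds that change, the level and the medium. It had no number of the calculation.

What can anyone read off the structures? In the reactant `C[CH2:9][C:6](=O)[NH:3][CH:4]=O` the methylene carbon C9 is bonded to the carbonyl carbon C6, and N3 sits between C6 and the formyl carbon C4. In the products `C[CH2:9][CH:4]=O` and `[NH:3]=[C:6]=O` the atoms are shared out differently. C9-C4 forms. C9-C6 breaks, and N3-C4 breaks. The four reacting atoms C9, C6, N3 and C4 make up a ring of four atoms at the transition state.

How did the forecaster reason toward a barrier? The forecaster pictured C9 bridging the two carbonyl carbons, with both of its partial bonds expected to be weak. The forecaster argued that the conjugation of the imide would be given up with nothing stabilising expected in return. It reasoned that an ethyl group should migrate poorly, since it could not spread a developing charge. The forecaster concluded that the barrier would be costly to climb.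

Where did it put the saddle point? The forecaster thought that the bonds given up and the bonds won would roughly balance, so it expected a central transition state. The forecaster expected C9 to sit almost evenly between C6 and C4. It guessed the forming bond to C4 would be the slightly longer of the two, because the forecaster pictured C9 as only beginning to reach the formyl carbon.

What has to be known to test this? The geometry comes up for inspection at once. The calculation gives lengths of 1.92 Å for C9-C4 and 2.19 Å for C9-C6 and 1.62 Å for N3-C4 at the transition state. On the two bonds of C9: C9-C4 at the transition state, 1.92 Å, is shorter than C9-C6, 2.19 Å. The guess that the forming bond would be the slightly longer of the two does not hold.

Lengths alone do not tell how much bonding is there, so a second gauge is needed: by bond order is meant the Wiberg bond order in the IAO basis, by charge the IAO charge, at B3LYP-D3(BJ)/def2-SVP on the data set's geometries. The calculation gives a bond order of 0.52 for C9-C4 at the transition state, a bond order of 0.26 for C9-C6 and a bond order of 0.65 for N3-C4. On the two breaking bonds: at the transition state, N3-C4 is less advanced than C9-C6. As an average over the ring: the three forming and breaking bonds have made 57% of their change in bond order on average at the transition state. The fourth side of the ring shows a bond order of 1.52 for N3-C6.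

How high is the saddle point? A convention is needed for that: energies are given in electronic energy at B3LYP-D3/TZVP in the gas phase, unless something else is named, and a barrier is counted from the reactant as the data set optimised it on its own. The RGD1 data set reports no path followed from this saddle point at a DFT level; it assigned the saddle point to this reaction with a trained classifier; the energies, at B3LYP-D3/TZVP, are the set's own, and the bond orders and charges are ours, at B3LYP-D3(BJ)/def2-SVP on the set's geometries. The calculation gives an 87.1 kcal/mol barrier in electronic energy at B3LYP-D3/TZVP in the gas phase (above the reactant as the data set optimised it on its own). For the balance of the two sides it gives a reaction energy in electronic energy at B3LYP-D3/TZVP in the gas phase (between the molecules of the two sides, each as the data set optimised it on its own) that comes to 21.7 kcal/mol. At this level the calculation puts the separate products further uphill than the rough balance that was forecast. For the way back it gives a reverse barrier in electronic energy at B3LYP-D3/TZVP in the gas phase (above the separate products, each as the data set optimised it on its own) that comes to 65.4 kcal/mol.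

Now the verdicts, item by item. On the height: the blind forecast of 62.0 kcal/mol for the barrier in electronic energy at B3LYP-D3/TZVP in the gas phase (above the reactant as the data set optimised it on its own) came out 25.1 kcal/mol too low. On the forming bond: the blind forecast of 2.10 Å for C9-C4 at the transition state came out 0.18 Å too long. On the breaking bond of C9: the forecast of 2.05 Å for C9-C6 came out 0.14 Å too short, which counts as a hit. On the position of the saddle point: the blind forecast that the transition state would be central holds: the transition state is central.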